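`O=[C:6]=[CH:7]Cl.COC(=O)OC[CH:4]=[O:3]`

Chlorine sits on C7, the terminal carbon of the ketene `O=[C:6]=[CH:7]Cl`, and C6 beside it carries the ketene oxygen. In the aldehyde `COC(=O)OC[CH:4]=[O:3]`, C4 holds a hydrogen and a methylene group, and that methylene is bound to an oxygen of a methyl carbonate. Across these two molecules, C7-C4 and C6-O3 are the bonds that form. C7-C6 drops to a single bond, and C4-O3 drops to a single bond as well. The ring of the drawn product `COC(=O)OC[C@@H]1OC(=O)[C@H]1Cl` has four members, and the ketene oxygen stays on as the lactone carbonyl.

The forecaster pictured four atoms closing a ring in one motion, and it reasoned that the two partners would have to twist to allow overlap. It reasoned that the carbonate-bearing methylene on C4 should reduce the nucleophilicity of O3 slightly and so raise the barrier a little. For the reaction energy the forecaster argued that two new single bonds should outweigh the two double bonds given up. It reasoned that the four-membered ring should hand back part of that gain, and that the step should still release energy clearly.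

For the numbers that follow, unless something else is named, an energy here is an electronic energy at ωB97M-V/def2-TZVP on geometries from B3LYP-D3(BJ)/def2-SVP in the gas phase, and a barrier is counted from the separated molecules. The calculation finds a barrier of 16.7 kcal/mol in electronic energy above the separated molecules at ωB97M-V/def2-TZVP//B3LYP-D3(BJ)/def2-SVP in the gas phase. The blind forecast of 32.0 kcal/mol for the barrier in electronic energy above the separated molecules at ωB97M-V/def2-TZVP//B3LYP-D3(BJ)/def2-SVP in the gas phase lies 15.3 kcal/mol over the calculated value. For the whole step the calculation arrives at a reaction energy of -39.2 kcal/mol in electronic energy between the separate, relaxed molecules of the two sides at ωB97M-V/def2-TZVP//B3LYP-D3(BJ)/def2-SVP in the gas phase. The blind forecast of -28.0 kcal/mol for the reaction energy in electronic energy between the separate, relaxed molecules of the two sides at ωB97M-V/def2-TZVP//B3LYP-D3(BJ)/def2-SVP in the gas phase lies 11.2 kcal/mol over the calculated value.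

The starting point of the count is the next question. The same saddle point carries a barrier of 22.2 kcal/mol in electronic energy above the complex of the two partners at ωB97M-V/def2-TZVP//B3LYP-D3(BJ)/def2-SVP in the gas phase.

The level of theory comes next. With the saddle point and the minima on both sides kept as optimised at B3LYP-D3(BJ)/def2-SVP, the barrier in electronic energy above the separated molecules in the gas phase comes to 11.8 kcal/mol at B3LYP-D3(BJ)/def2-SVP, 10.5 kcal/mol at PBE0-D3(BJ)/def2-SVP, 18.1 kcal/mol at ωB97X-D/6-311+G(d,p), 16.5 kcal/mol at ωB97X-D/def2-SVP and 16.7 kcal/mol at ωB97M-V/def2-TZVP. Each figure can also be read as a shift from the level that supplied the geometries. Going from B3LYP-D3(BJ)/def2-SVP to PBE0-D3(BJ)/def2-SVP//B3LYP-D3(BJ)/def2-SVP, in electronic energy in the gas phase, lowers the barrier, counted from the separated molecules, by 1.2 kcal/mol. Going from B3LYP-D3(BJ)/def2-SVP to ωB97X-D/def2-SVP//B3LYP-D3(BJ)/def2-SVP, in electronic energy in the gas phase, raises the barrier, counted from the separated molecules, by 4.8 kcal/mol, and going from B3LYP-D3(BJ)/def2-SVP to ωB97X-D/6-311+G(d,p)//B3LYP-D3(BJ)/def2-SVP, in electronic energy in the gas phase, raises the barrier, counted from the separated molecules, by 6.3 kcal/mol.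

Last comes the medium. Going from the gas phase to a conductor-like polarizable continuum model of toluene at B3LYP-D3(BJ)/def2-SVP, in electronic energy, raises the barrier, counted from the separated molecules, by 1.5 kcal/mol. Going from the gas phase to a conductor-like polarizable continuum model of acetonitrile at B3LYP-D3(BJ)/def2-SVP, in electronic energy, raises the barrier, counted from the separated molecules, by 2.9 kcal/mol, and going from the gas phase to the SMD (solvation model based on density) continuum model of acetonitrile at B3LYP-D3(BJ)/def2-SVP, in electronic energy, raises the barrier, counted from the separated molecules, by 2.0 kcal/mol.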